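Which bonds are new and which are gone when nitrous oxide meets this alkene?

Start with the alkene, `CC(C)(C)O[C:5](C)=[CH2:3]`. C5 carries a tert-butoxy group through its ether oxygen, along with a methyl group, and its double bond runs to C3, a methylene end with two hydrogens. The other molecule, `[N-:6]=[N+:8]=[O:7]`, is a chain of three atoms with N8 in the middle: N6 at one end bears the formal negative charge, N8 bears the formal positive charge, and O7 stands at the other end. The product is `CC(C)(C)O[C@:5]1(C)[N:6]=[N:8][O:7][CH2:3]1`.

The step drawn here, read from left to right, is a 1,3-dipolar cycloaddition of nitrous oxide to an alkene.

On the product side, O7-C3 forms at the methylene end, and N6-C5 forms at the carbon that bears the ether oxygen. Two double bonds are gone: C3-C5 drops to a single bond, and O7-N8 drops to a single bond. The product is a neutral ring of five atoms, running C5, N6, N8, O7, C3, with a double bond between its two nitrogens. C3 now stands as a methylene group between O7 and C5. C5 now bears four different groups, the tert-butoxy group, the methyl group, N6 and C3, and the drawing gives this centre one defined configuration.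

The comparison is of electronic energies in the gas phase; the geometries come from B3LYP-D3(BJ)/def2-SVP and stay the same at both levels; each reaction energy is taken between the separate, relaxed molecules of the two sides. This step's reaction energy reads -5.0 kcal/mol at B3LYP-D3(BJ)/def2-SVP and -9.1 kcal/mol at ωB97M-V/def2-TZVP: a shift of -4.1 kcal/mol. Among the 152 steps counted for this class, shifts run from -6.2 kcal/mol to -3.9 kcal/mol in eight cases of ten, with a median of -5.0 kcal/mol; among those counted, this step lies inside that span. As to a further step of the class, take 5.0 kcal/mol off the value at B3LYP-D3(BJ)/def2-SVP, and the result estimates its reaction energy at ωB97M-V/def2-TZVP; the margin is 1.2 kcal/mol (how far the span above reaches from its median); that margin is on the change of level alone. On this step: -5.0 kcal/mol less 5.0 kcal/mol gives -10.0 kcal/mol; the calculation at ωB97M-V/def2-TZVP has -9.1 kcal/mol; 0.9 kcal/mol apart, inside the margin.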